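`C1COC([c:6]2[n:4][n:5][cH:9][n:3][n:8]2)O1.C[C:11]#[CH:7]>>C[C:11]1=[CH:7][C@@H:9]2[N:5]=[N:4][C@@:6]1(C1OCCO1)[N:8]=[N:3]2`

`C1COC([c:6]2[n:4][n:5][cH:9][n:3][n:8]2)O1.[CH:7]#[CH:11]>>C1COC([C@:6]23[N:4]=[N:5][C@H:9]([N:3]=[N:8]2)[CH:7]=[CH:11]3)O1`

Read from left to right, both reactions drawn here are of one class: each is a Diels-Alder reaction of an azine with an alkyne.

Same in both: the azine, a six-membered tetrazine ring with the atoms C6, N4, N5, C9, N3 and N8 in that order around it. C9 carries a hydrogen. C6 carries a five-membered dioxolane ring, joined through the ring carbon that stands between its two oxygens. The methyl member brings propyne, the hydrogen member acetylene; in each the alkyne carbons are C7 and C11, and C7 carries a hydrogen. Two bonds form in both reactions: C9-C7 and C6-C11. As drawn, no bond breaks. C7-C11 drops from a triple to a double bond. In the tetrazine ring, C9-N3, N8-C6, C9-N5 and N4-C6 each drop to a single bond, and N3-N8 and N5-N4 each rise to a double bond. The one group changed stands on C11: a methyl group in the methyl member, a hydrogen in the hydrogen member. So it sits directly on an atom that gains a bond, and the new partner of that atom is C6, the carbon with the dioxolane ring. Each product is bicyclic: bridgeheads C6 and C9 are linked by three two-atom bridges, N4-N5, N3-N8 and C7-C11, each drawn double.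

Either member's barrier starts from the separated molecules; two barriers that lie 1.0 kcal/mol or less apart count as too close to call; each structure is the one optimised in the gas phase, with the solvent model added by a single-point calculation; the barriers are given in electronic energy, all of them at B3LYP-D3(BJ)/def2-SVP.

In the gas phase one finds a barrier of 12.4 kcal/mol for the methyl member and of 10.7 kcal/mol for the hydrogen member; the hydrogen member's is the lower by 1.7 kcal/mol.

In a conductor-like polarizable continuum model of acetonitrile the barrier is 12.6 kcal/mol for the methyl member and 11.7 kcal/mol for the hydrogen member; at 0.9 kcal/mol apart the two are too close to call.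

From the gas phase to the conductor-like model of acetonitrile the methyl member's barrier moves by +0.2 kcal/mol and the hydrogen member's by +1.0 kcal/mol; the gap between the two, counted as the hydrogen member's barrier less the methyl member's, changes from -1.7 kcal/mol to -0.9 kcal/mol, by 0.8 kcal/mol.

Over 50 counted pairs, made of 50 reactions of this class, the sizes of the moves have these medians: 0.4 kcal/mol for a barrier, 0.6 kcal/mol for a gap; for eight of ten gaps the move is 1.1 kcal/mol or less; 22 of the pairs have a gap that is called in the gas phase: in the conductor-like model of acetonitrile the order is kept in 14 of these, turned round in 1 and too close to call in 7; the count takes in this pair too.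

For a further pair of this class, the gap in the conductor-like model of acetonitrile is usually found within 1.1 kcal/mol of the gap in the gas phase; a barrier's own median move, 0.4 kcal/mol, does not exceed a gap's 0.6 kcal/mol; how true the continuum model is lies outside these numbers.

For this pair the gap's move is 0.8 kcal/mol: within the 1.1 kcal/mol that covers eight cases of ten; the pair's order, called in the gas phase, comes too close to call in the conductor-like model of acetonitrile.

How often such an estimate holds was counted on some computed cases of the class; for further cases it may hold less often.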